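The bonds to make and break, read off `C[C:4]1(C)[CH:5]=[CH:3][CH:9]=[C:1](C2CCC2)[S:8]1>>C[C:4](C)=[CH:5]/[CH:3]=[CH:9]\[C:1](C1CCC1)=[S:8]`: S8-C4 is the one bond on the list, and it breaks.

As drawn, from left to right, this step is a six-electron ring opening of a 2H-thiopyran, in which the bond from sulfur to the saturated ring carbon breaks, to an open-chain thiocarbonyl compound with a cis middle double bond.

The reactant is a six-membered ring of one sulfur and five carbons, running S8, C1, C9, C3, C5, C4 and back to S8. C4 is the saturated ring carbon: it carries two methyl groups and no hydrogen, and its ring neighbours are S8 and C5. Sulfur has two single bonds, one to C4 and one to C1. The ring holds two double bonds, C9-C1 and C5-C3, linked through the single bond C3-C9. C1 bears the cyclobutyl group, and C5, C3 and C9 carry one hydrogen each. Once S8-C4 is gone, S8-C1 rises to a double bond, C4-C5 rises to a double bond and C3-C9 rises to a double bond, while C5-C3 drops to a single bond and C9-C1 drops to a single bond. What is new in the product is the open chain: S8 is a terminal sulfur bonded to C1 alone, and C4 is a doubly bonded chain end bearing its two methyl groups.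

One level throughout, B3LYP-D3(BJ)/def2-SVP, geometries and harmonic frequencies included; 298.15 K, an ideal gas at 1 atm; in this class one molecule passes through the saddle point; each barrier is taken from the reactant at its lowest located minimum.

From electronic to Gibbs free energy a barrier adds three changes: zero-point energy, thermal enthalpy, and entropy times minus the temperature.

This step's barrier goes from 23.5 kcal/mol in electronic energy to 21.7 kcal/mol in free energy: by -1.8 kcal/mol.

A lone molecule gives up neither its translation nor much of its rotation on the way up, so the entropy term stays small: -0.5 kcal/mol.

290 steps of the class are counted: their median correction is -1.6 kcal/mol, and four of five run from -2.0 kcal/mol to -1.2 kcal/mol; this step's correction lies inside that range.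

On a further step of the class take 1.6 kcal/mol off the electronic barrier and keep a margin of 0.4 kcal/mol: that held in at least four of five counted steps.

What the median correction gives here, 21.9 kcal/mol, misses the computed 21.7 kcal/mol by 0.2 kcal/mol: inside the margin. B3LYP-D3(BJ)/def2-SVP puts this step's electronic barrier too low: on the same geometries ωB97M-V/def2-TZVP gives 31.7 kcal/mol.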